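The nitrone `COC(=O)C[N+:5](=[CH2:1])[O-:2]` has three neighbours at its nitrogen N5: the methylene end C1, the oxygen O2 and a methylene group bearing a methyl ester. N5 bears the formal positive charge and O2 the formal negative one. The alkene `C[C:7]1=[CH:3]C1` is a three-membered ring whose double bond joins C7, which carries a methyl group, to C3, which carries one hydrogen; the remaining ring atom is a methylene carbon. The product drawn from these two molecules is `COC(=O)C[N:5]1[CH2:1][C@@:7]2(C)C[C@H:3]2[O:2]1`. The step drawn here, read from left to right, is a 1,3-dipolar cycloaddition of a nitrone to an alkene. The ring that holds the reacting double bond sits under the dipole's middle atom, and the group on that ring's reacting carbon points away from that atom. On the product side, C1-C7 is a new bond, joining the methylene end of the nitrone to the methyl-bearing ring carbon, and O2-C3 is a new bond, joining the oxygen to the ring carbon with the hydrogen. C1-N5 drops to a single bond. C7-C3 drops to a single bond, and the three-membered ring shares it with a new ring of five atoms: N5, C1, C7, C3 and O2. The product is a neutral bicyclic isoxazolidine. In it, C7 is bonded to four carbon atoms, and the drawing fixes the configuration at C7 and C3. All energies are electronic energies in the gas phase; each reaction energy is taken between the separate, relaxed molecules of the two sides; both levels are run on one set of geometries, from B3LYP-D3(BJ)/def2-SVP. For this step the calculation gives a reaction energy of -49.9 kcal/mol at B3LYP/def2-SVP and of -55.7 kcal/mol at B3LYP-D3(BJ)/def2-SVP: a shift of -5.8 kcal/mol. In this class, with 482 steps counted, the shift has its median at -7.4 kcal/mol; -9.0 kcal/mol to -6.1 kcal/mol holds eight of ten; this step is not among those counted; it lies over that span. For a further step of this class, take 7.4 kcal/mol off its reaction energy at B3LYP/def2-SVP to estimate the one at B3LYP-D3(BJ)/def2-SVP, allowing 1.6 kcal/mol, that span's farthest reach from its median; it is the shift's spread that the margin measures: how near either level comes to the true value is another matter. On this step: -49.9 kcal/mol less 7.4 kcal/mol gives -57.3 kcal/mol; the calculation at B3LYP-D3(BJ)/def2-SVP has -55.7 kcal/mol, 1.6 kcal/mol away, inside the margin; a step beyond the span's end nearer the median can still lie inside the margin, which is the span's longer side.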